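Which bonds have to be made and broken in `[CH3:9][OH:3].Fc1cc(F)cc([N:6]=[CH2:1])c1>>[CH2:9]=[O:3].Fc1cc(F)cc([NH:6][CH3:1])c1`, and how high is the barrier?

Two bonds have to be made and two broken: H9-C1 forms, H3-N6 forms, H9-C9 breaks and O3-H3 breaks. As drawn, from left to right, this step is an uncatalysed transfer of two hydrogens from an alcohol to an imine. Two further bonds change their order: C9-O3 rises to a double bond, and C1-N6 drops to a single bond.

Take the alcohol first. It is methanol, `[CH3:9][OH:3]`. Its carbon C9 carries three hydrogens, and H9 is the one of these that takes part. Its oxygen O3 carries a single hydrogen, H3.

The imine is `[CH2:1]=[N:6]c1cc(F)cc(F)c1`. It has a methylene end: C1 carries two hydrogens and is double-bonded to N6. N6 carries no hydrogen, and its other neighbour is a carbon of a benzene ring. That six-membered ring bears two fluorine atoms, and each of them stands two ring bonds away from the ring carbon bonded to N6. Neither the ring nor its fluorines appear among the bonds that change. Every atom in both molecules is drawn without a formal charge.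

Now look at which atoms are involved. The two atoms that give up a hydrogen, C9 and O3, are bonded to each other. The two atoms that take one up, C1 and N6, are also bonded to each other, and they are the atoms of the imine double bond.

The products are formaldehyde, `[CH2:9]=[O:3]`, in which C9 bears two hydrogens and a double bond to O3, and the secondary amine `[CH3:1][NH:6]c1cc(F)cc(F)c1`, in which C1 is a methyl group with the former H9 as its third hydrogen and N6 bears the former H3 beside C1 and the ring.

Both barriers count from the separated molecules, at B3LYP-D3(BJ)/def2-SVP in the gas phase, with geometries and harmonic frequencies of that level; in this class two molecules meet at the saddle point. Vibrations keep half a quantum each even at absolute zero: the zero-point energy; its change on the way to the saddle point goes into the barrier. A correction of -1.6 kcal/mol leads from 17.0 kcal/mol in electronic energy to 15.4 kcal/mol with zero-point energy. Over 76 counted reactions of the class: a median of -1.3 kcal/mol, -2.0 kcal/mol to -0.7 kcal/mol for four in five. What to try on a further reaction of the class: take off 1.3 kcal/mol, allow a margin of 0.7 kcal/mol; at least four cases in five stayed inside that. 17.0 kcal/mol less 1.3 kcal/mol leaves 15.7 kcal/mol; computed: 15.4 kcal/mol; the gap, 0.3 kcal/mol, lies inside the margin.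

How often such an estimate holds was counted on some computed cases of the class; for further cases it may hold less often.

With the geometries unchanged, a better level, ωB97M-V/def2-TZVP, gives this step an electronic barrier of 28.8 kcal/mol.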